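What sits on the ring in `C[c:8]1[cH:1]o[c:4](O)[c:6]1N>>C[C:8]1=[C:6](N)[C@@:4]2(O)O[C@H:1]21`? You find a hydroxy group on C4, an amino group on C6, a methyl group on C8 and one hydrogen on C1. A carbon-carbon bond forms, an aromatic carbon-carbon bond becomes a double bond, two aromatic carbon-carbon bonds become single bonds and two aromatic carbon-oxygen bonds become single bonds: this pattern the step shares with the other members of its class, steps that start from one molecule, all from a public data set, all recomputed at one level. Membership goes by the changing bonds and by which of them share an atom, not by what else the molecule bears; the largest member has 10 non-hydrogen atoms.

Now take the step itself. What is the reactant? It is a furan, an aromatic five-membered ring of four carbons and one oxygen. Which atoms become bonded? C4 and C1, the two carbons on either side of the ring oxygen, share no bond in the reactant, and the C4-C1 bond forms. Does any bond break outright? None does: the three other changes are changes of order, all inside the ring. C4-C6 drops to a single bond, C8-C1 drops to a single bond, and C6-C8 rises to a double bond. What is new in the product? A three-membered ring with one oxygen now shares an edge with a four-membered ring of carbons, and that edge is the new bond. C4 and C1 are the two shared atoms, bearing the hydroxy group and the hydrogen; C6 and C8, with the amino and methyl groups, are the ends of the double bond.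

In this class one molecule passes through the saddle point; level, geometries and harmonic frequencies: B3LYP-D3(BJ)/def2-SVP, gas phase; both barriers count from the minimum at the reactant end of the path. The energy that vibrations keep at absolute zero, the zero-point energy, differs between starting point and saddle point: that difference is added to the electronic barrier. A correction of -2.3 kcal/mol leads from this step's barrier of 88.2 kcal/mol in electronic energy to 85.9 kcal/mol with zero-point energy. 57 of this class's steps give a median correction of -2.8 kcal/mol; their middle four fifths span -3.2 kcal/mol to -2.1 kcal/mol; the step told here lies inside that range. With 2.8 kcal/mol taken off, the electronic barrier met the barrier with zero-point energy within 0.7 kcal/mol in at least four of five counted steps; the same serves for a further step of the class. For this step the median correction gives 85.4 kcal/mol, the computed barrier 85.9 kcal/mol: a gap of 0.5 kcal/mol, inside the margin.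

How often such an estimate holds was counted on some computed cases of the class; for further cases it may hold less often.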